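We have two molecules on the board, `CCC(=O)[N-:5][N+:1](C)=[CH2:4]` and `c1coc([C:2]#[CH:3])n1`, so let us read what sits on each reacting atom. N1 is formally positive and carries a methyl group, and it is double-bonded to the methylene end C4, which has two hydrogens and no other group. N5 is formally negative and carries the propanoyl group. In the second molecule C2 and C3 share a triple bond. C2 carries the oxazole ring, and C3 carries one hydrogen.

The two ends of one molecule can meet the two ends of the other in two orientations. In `CCC(=O)[N-:5][N+:1](C)=[CH2:4].c1coc([C:2]#[CH:3])n1>>CCC(=O)[N:5]1[N:1](C)[CH2:4][CH:3]=[C:2]1c1ncco1` C4-C3 forms and N5-C2 forms; the ring-bearing carbon ends up bonded to N5, and we call this the substituted carbon at nitrogen path. In `CCC(=O)[N-:5][N+:1](C)=[CH2:4].c1coc([C:2]#[CH:3])n1>>CCC(=O)[N:5]1[N:1](C)[CH2:4][C:2](c2ncco2)=[CH:3]1` C4-C2 forms and N5-C3 forms; the ring-bearing carbon ends up bonded to C4, and we call this the substituted carbon at carbon path. On both paths C4-N1 drops to a single bond and C2-C3 drops to a double bond. Both products, `CCC(=O)[N:5]1[C:2](c2ncco2)=[CH:3][CH2:4][N:1]1C` and `CCC(=O)[N:5]1[CH:3]=[C:2](c2ncco2)[CH2:4][N:1]1C`, hold a five-membered ring. Each keeps the propanoyl group on N5 and the methyl group on N1.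

What would one expect from the structures alone? The forecaster reasoned that N5 would be the nucleophilic end of the dipole. It reasoned that the oxazolyl ring would polarize the alkyne and leave the largest empty-orbital coefficient on C3. The forecaster expected that negative charge building on C2 would be delocalized into that ring. It argued that N5 bonding to C2 would put developing charge on C3 with nothing to stabilize it. The forecaster expected that the substituted carbon at carbon path would have the lower barrier. The forecaster judged that the ring would be a weak polarizer and that the dipole would tolerate both orientations.

Unless something else is named, an energy here is an electronic energy at ωB97M-V/def2-TZVP on geometries from B3LYP-D3(BJ)/def2-SVP in the gas phase and a barrier is counted from the separated molecules. The blind forecast that the substituted carbon at carbon path would have the lower barrier holds: the barrier in electronic energy above the separated molecules at ωB97M-V/def2-TZVP//B3LYP-D3(BJ)/def2-SVP in the gas phase on the substituted carbon at carbon path, 5.4 kcal/mol, is lower than that on the substituted carbon at nitrogen path, 10.1 kcal/mol. On the size of the separation, the blind forecast of 2.5 kcal/mol for the gap by which the substituted carbon at carbon path would lie below the other, both barriers taken in electronic energy above the separated molecules at ωB97M-V/def2-TZVP//B3LYP-D3(BJ)/def2-SVP in the gas phase, came out 2.2 kcal/mol too small.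

The substituted carbon at carbon path is favoured over the substituted carbon at nitrogen path, of the paths computed, and the barrier in electronic energy above the separated molecules at ωB97M-V/def2-TZVP//B3LYP-D3(BJ)/def2-SVP in the gas phase of the substituted carbon at carbon path lies 4.7 kcal/mol below that of the substituted carbon at nitrogen path.

Now we walk each path out to its transition state, with one convention on the board: the bond orders are of Wiberg's kind, in the IAO basis, at B3LYP-D3(BJ)/def2-SVP. Take the substituted carbon at nitrogen path. C4-C3 has covered 32% of the way to its product bond order at the transition state of the substituted carbon at nitrogen path, and N5-C2 has covered 14% of the way to its product bond order. C4-C3 is further along than N5-C2 at the transition state of the substituted carbon at nitrogen path.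

Now the substituted carbon at carbon path, at its own transition state. C4-C2 has covered 28% of the way to its product bond order at the transition state of the substituted carbon at carbon path, and N5-C3 has covered 21% of the way to its product bond order.

How far has each saddle point come overall? The mean share of their change in bond order that the two forming bonds have made at the transition state of the substituted carbon at nitrogen path, 23%, and that at the transition state of the substituted carbon at carbon path, 25%, are about the same. And how evenly do the two new bonds share the work on each path? The synchronicity at the transition state of the substituted carbon at nitrogen path, 0.62, is smaller than that at the transition state of the substituted carbon at carbon path, 0.85. Where do the saddle points sit along their paths? The transition state is early in both paths.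

Turning to the products, the reaction energy in electronic energy between the separate, relaxed molecules of the two sides at ωB97M-V/def2-TZVP//B3LYP-D3(BJ)/def2-SVP in the gas phase on the substituted carbon at carbon path, -70.8 kcal/mol, is lower than that on the substituted carbon at nitrogen path, -65.4 kcal/mol.

One last pair of barriers goes on the board: the barrier in electronic energy above the separated molecules at B3LYP-D3(BJ)/def2-SVP in the gas phase on the substituted carbon at carbon path, 1.8 kcal/mol, is lower than that on the substituted carbon at nitrogen path, 4.0 kcal/mol.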